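What happens to the bonds in `C[Si](C)(C)/[CH:4]=[CH:9]/[CH2:3][SiH:6](C)C>>C[Si](C)(C)[C@H:4]([SiH:6](C)C)[CH:9]=[CH2:3]`, and how much does the barrier of this step depend on the kind of calculation?

Si6-C4 forms and Si6-C3 breaks: those are the bonds to be made and broken. As drawn, from left to right, this step is a 1,3-silyl shift of an allylsilane.

Let us read the reactant along its chain. It has three carbons in a row, C4, C9 and C3, with a silicon group at each end of that row. C4 carries one hydrogen and a trimethylsilyl group, and a double bond joins it to C9, which carries one hydrogen as well. C3 is a methylene carbon, singly bonded to C9 and to Si6. Si6 is the silicon that shifts, and it bears two methyl groups and one hydrogen. The double bond is drawn trans, with the trimethylsilyl group on C4 and the carbon C3 on opposite sides of it. Neither molecule holds a ring, and the two are isomers, so no atom enters or leaves.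

Now follow the carbon chain through the change. C3-C9 rises to a double bond, and C9-C4 drops to a single bond. Si6 keeps its two methyl groups and its hydrogen, and the trimethylsilyl group stays on C4.

In the product, C4 is a saturated carbon bearing both silicon groups, one hydrogen and C9, and C3 is the terminal methylene of a vinyl group. That makes C4 a stereocentre, drawn with one configuration.

Gas phase, electronic energies, barriers from the reactant at its lowest located minimum; the geometries come from B3LYP-D3(BJ)/def2-SVP. Between B3LYP-D3(BJ)/def2-SVP and B3LYP-D3(BJ)/def2-TZVP this step's barrier moves by -1.3 kcal/mol: from 48.4 kcal/mol to 47.1 kcal/mol. For that change the class's median is -1.3 kcal/mol over 138 steps computed alike; eight of ten lie between -1.6 kcal/mol and -0.9 kcal/mol; this step lies inside that span. In eight of ten or more of these steps the class's median, added to the barrier at B3LYP-D3(BJ)/def2-SVP, gave the barrier at B3LYP-D3(BJ)/def2-TZVP to within 0.4 kcal/mol: on a next step of the class computed alike allow for that much. On this step itself 48.4 kcal/mol with the median added gives 47.1 kcal/mol, 0.0 kcal/mol from the 47.1 kcal/mol at B3LYP-D3(BJ)/def2-TZVP: within that allowance; with nothing added the two barriers lie 1.3 kcal/mol apart; this step is itself among the 138 steps counted.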